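Take the reaction as drawn, and look at which groups sit on or next to the reacting atoms: `C[C:3](C)=[N+:5](c1ccc(Br)cc1)[BH3-:9]>>C[CH:3](C)[N:5](c1ccc(Br)cc1)[BH2:9]`. The step drawn here, read from left to right, is a hydride shift from boron to carbon in the Lewis adduct of a borane and an imine. The step starts from the Lewis adduct of the borane and the imine, and the B-N bond stays; the saddle point and the path are computed here for that adduct alone, in the gas phase. What do you see on the left? You have `[BH3-:9][N+:5](=[C:3](C)C)c1ccc(Br)cc1`, and in it C3 carries two methyl groups and a double bond to N5. N5 bears a para-bromophenyl ring and a formal positive charge. B9, bonded to N5, bears three hydrogens, H9 among them, and a formal negative charge. And on the right? You have `[BH2:9][N:5](c1ccc(Br)cc1)[CH:3](C)C`, a molecule with no formal charge on any atom. Which bond is new there? H9-C3 forms, and C3 with its two methyl groups now makes up an isopropyl group on N5. Which bond is gone? B9-H9 breaks, and B9 carries two hydrogens. What becomes of the double bond? C3-N5 drops to a single bond. Where do the two ends of the hydrogen's change of partner stand? B9 and C3 each have a bond to N5 and none to each other: the atom that gives up H9 and the atom that takes it are neighbours of one nitrogen. Geometries, harmonic frequencies and energies are all computed at B3LYP-D3(BJ)/def2-SVP in the gas phase; in this class one molecule becomes another; for both reaction energies the reactant side's energy is taken off the product side's: a difference between the reactant and the product, each at its lowest located minimum. The electronic reaction energy of this step, -24.3 kcal/mol, becomes -21.4 kcal/mol with zero-point energy: the correction amounts to +2.9 kcal/mol. Zero-point energy is what vibrations hold even at absolute zero; no molecule is gained or lost here, so the correction reflects stiffer or softer vibrations, not more or fewer of them. For the 14,077 computed steps of whatever class in which one molecule becomes another, the largest with 26 non-hydrogen atoms, the corrections centre on a median of 0.0 kcal/mol, with four in five between -0.9 kcal/mol and +1.8 kcal/mol; so a step of no known class is estimated by its electronic reaction energy unchanged, with 1.8 kcal/mol as the margin. Among 90 counted steps of this class the median correction is +1.8 kcal/mol; +1.1 kcal/mol to +2.8 kcal/mol holds four in five; this step's own correction lies over that range. With the class known, add 1.8 kcal/mol to a further step's electronic reaction energy to get the one with zero-point energy, with a margin of 1.0 kcal/mol (how far that range reaches from its median); what the margin covers is the correction's spread, not the error of a reaction energy. Here the rule by the count of molecules leaves -24.3 kcal/mol as it stands, and the calculation gives -21.4 kcal/mol: a gap of 2.9 kcal/mol, outside that rule's margin of 1.8 kcal/mol. With the class's median instead, -24.3 kcal/mol plus 1.8 kcal/mol makes -22.5 kcal/mol, 1.1 kcal/mol away from the computed -21.4 kcal/mol, outside the class's margin of 1.0 kcal/mol; the nearer estimate is the class's.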